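Question: for the cycloaddition `CC[C:3]1=[CH:7][CH:1]=[CH:4]C1.O=[N+]([O-])[CH:9]=[CH2:6]>>CC[C@@:3]12C[C@@H:4]([CH:1]=[CH:7]1)[CH2:6][C@@H:9]2[N+](=O)[O-]`, how does the computed barrier depend on the level at which the energy is evaluated?

Start from the structures as drawn. The diene `CC[C:3]1=[CH:7][CH:1]=[CH:4]C1` is a five-membered carbocycle with two double bonds and one methylene group. C3 bears the ethyl group and is bonded to that methylene group; C4 carries a hydrogen and is bonded to the same methylene group on its other side. The alkene `[CH2:6]=[CH:9][N+](=O)[O-]` has the nitro group on C9, while C6 is an unsubstituted methylene end. In the product `CC[C@@:3]12[CH:7]=[CH:1][C@@H:4]([CH2:6][C@@H:9]1[N+](=O)[O-])C2` the ethyl-bearing C3 is joined to the nitro-bearing C9, and C4 is joined to C6.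

Two bonds form: C3-C9 forms and C4-C6 forms. C3-C7 drops to a single bond, C1-C4 drops to a single bond and C9-C6 drops to a single bond. C7-C1 rises to a double bond. At the saddle point the reacting atoms form a ring of six atoms, and the approach is exo.

The saddle point and the minima on both sides were optimised at one level only, and every other level is a single point on those structures. As a convention for what comes next, the level is B3LYP-D3(BJ)/def2-SVP in the gas phase and the energies are given in electronic energy, unless something else is named; a barrier is counted from the separated molecules.

What does leaving out the dispersion correction in the name of the level do to the barrier? What does going to the other functional with the other basis set do?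

For the uncorrected level, set against B3LYP-D3(BJ)/def2-SVP, B3LYP/def2-SVP//B3LYP-D3(BJ)/def2-SVP raises the barrier, counted from the separated molecules, by 10.5 kcal/mol, both in electronic energy in the gas phase. For the remaining level, set against B3LYP-D3(BJ)/def2-SVP, PBE0-D3(BJ)/def2-TZVP//B3LYP-D3(BJ)/def2-SVP raises the barrier, counted from the separated molecules, by 2.3 kcal/mol, both in electronic energy in the gas phase.

How high, then, are the barriers themselves? The geometry's own level yields a 1.3 kcal/mol barrier in electronic energy above the separated molecules at B3LYP-D3(BJ)/def2-SVP in the gas phase. The single point with the same basis set has an 11.8 kcal/mol barrier in electronic energy above the separated molecules at B3LYP/def2-SVP//B3LYP-D3(BJ)/def2-SVP in the gas phase. The remaining single point comes out as a 3.6 kcal/mol barrier in electronic energy above the separated molecules at PBE0-D3(BJ)/def2-TZVP//B3LYP-D3(BJ)/def2-SVP in the gas phase.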